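`Fc1c(F)c(F)c([C:4]([CH:8]=[C:5]=[O:9])=[O:3])c(F)c1F.[CH:1]#[CH:6]>>Fc1c(F)c(F)c(-[c:4]2[cH:8][c:5](=[O:9])[cH:6][cH:1][o:3]2)c(F)c1F`

`C[Si](C)(C)[C:4](=[O:3])[CH:8]=[C:5]=[O:9].[CH:1]#[CH:6]>>C[Si](C)(C)[c:4]1[o:3][cH:1][cH:6][c:5](=[O:9])[cH:8]1`

The two reactions shown share their class: either one, taken from left to right as drawn, is a [4+2] cycloaddition of an alpha-oxoketene with an alkyne to a 4H-pyran-4-one.

Both reactions have the same reacting chain and the same partner. On the left-hand side of each stands an alpha-oxoketene: the carbonyl carbon C4 is double-bonded to O3 and single-bonded to C8, C8 is double-bonded to the ketene carbon C5, and C5 is double-bonded to O9. Beside it stands acetylene, with its triple bond C1-C6. The right-hand side of each reaction is one molecule, a six-membered ring with one oxygen in the ring and a carbonyl group on a ring carbon. The ring consists of O3, C1, C6, C5, C8 and C4, and O9 is the carbonyl oxygen on C5. Two bonds are new on the right-hand side: O3-C1 forms, and C5-C6 forms. No bond between the labelled atoms is gone. As drawn, O3-C4 drops to a single bond, C8-C5 drops to a single bond, and C4-C8 rises to a double bond, while C1-C6, triple on the left-hand side, is double on the right-hand side. In the pentafluorophenyl member, the group on C4 is a pentafluorophenyl ring, bonded through one of its ring carbons; in the trimethylsilyl member, it is a trimethylsilyl group, bonded through silicon. This is the one group that is changed between the members. On both sides of each reaction it sits directly on C4, an atom whose bonds to O3 and C8 change.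

Two reaction energies within 1.0 kcal/mol of each other are too close to call; otherwise the more negative one is named as the lower; one definition serves both members: right-hand side less left-hand side, taken between the separate, relaxed molecules of the two sides; only the level changes; the reaction energies stay electronic and in the gas phase; the structures of reactants and products were optimised once, at B3LYP-D3(BJ)/def2-SVP, and both levels use them.

The pentafluorophenyl member has a reaction energy of -64.6 kcal/mol at B3LYP-D3(BJ)/def2-SVP, the trimethylsilyl member one of -68.7 kcal/mol: a difference of 4.1 kcal/mol, and the trimethylsilyl member lies lower.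

At B3LYP-D3(BJ)/def2-TZVP, -57.3 kcal/mol is computed as the reaction energy of the pentafluorophenyl member, -61.3 kcal/mol as that of the trimethylsilyl member; the two differ by 4.0 kcal/mol, with the trimethylsilyl member the lower.

On paper, the trimethylsilyl member's reaction forwards and the pentafluorophenyl member's backwards add up to an exchange, whose energy is the trimethylsilyl member's reaction energy less the pentafluorophenyl member's.

From B3LYP-D3(BJ)/def2-SVP to B3LYP-D3(BJ)/def2-TZVP, +7.3 kcal/mol is the shift of the pentafluorophenyl member's reaction energy and +7.4 kcal/mol that of the trimethylsilyl member's; that takes the difference from -4.1 kcal/mol to -4.0 kcal/mol: a change of 0.1 kcal/mol.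

For this class the count runs over 333 pairs, which draw on 229 reactions: the median shift of a reaction energy is 7.8 kcal/mol in size, the median change of a difference 0.3 kcal/mol; eight in ten differences change by 0.7 kcal/mol or less; a lower member is named at B3LYP-D3(BJ)/def2-SVP in 217 pairs; at B3LYP-D3(BJ)/def2-TZVP that member stays lower in 210, gives way in none, and the call is too close in 7; that count includes this pair.

In the case of one more pair from this class, estimate the difference at B3LYP-D3(BJ)/def2-TZVP by the one at B3LYP-D3(BJ)/def2-SVP; eight times out of ten the two lie within 0.7 kcal/mol; of the 217 ranked pairs the ranking survives in 210; the 0.3 kcal/mol of a difference compares with 7.8 kcal/mol for a reaction energy on its own: at least double; the 0.7 kcal/mol reflects how the differences scatter, not how accurate either level is.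

This pair: a change of 0.1 kcal/mol in the difference, within the 0.7 kcal/mol that covers eight pairs in ten; at B3LYP-D3(BJ)/def2-SVP as at B3LYP-D3(BJ)/def2-TZVP, the lower reaction energy belongs to the trimethylsilyl member.

How often such an estimate holds was counted on some computed cases of the class; for further cases it may hold less often.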